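`C=[CH:9][C@@H:3](O)[N:8](C)[NH:1]N`

The ring of atoms in which the bonds change has four members at the saddle point: C3, C9, N1 and N8. The case at issue is this step: `C=[CH:9][C@@H:3](O)[N:8](C)[NH:1]N>>C/[N:8]=[CH:3]\O.C=[CH:9][NH:1]N`. A carbon-nitrogen bond forms, a carbon-carbon bond breaks, a nitrogen-nitrogen bond breaks and a carbon-nitrogen single bond becomes a double bond: this step and the other members of its class, steps that start from one molecule, taken from a public data set and computed anew, share this pattern of bonds. The sorting looks at the changing bonds and at which of them share an atom, at nothing beyond in the molecule; the members hold up to 9 non-hydrogen atoms.

The reactant is one acyclic molecule. C3 is a stereocentre as drawn, and it bears a hydroxyl group, a hydrogen, N8 and a vinyl group attached through C9. C9 is the inner carbon of that vinyl group, with one hydrogen and a methylene end. N8 carries a methyl group beside its bonds to C3 and N1, and N1 carries a hydrogen and a terminal amino group, so three nitrogen atoms stand in a row. In the same step C3-C9 breaks, N8-N1 breaks and N1-C9 forms, which places the vinyl group on N1. C3-N8 rises to a double bond. Two molecules result. In one, N8 bears the methyl group and C3 bears the hydroxyl group and a hydrogen, with the methyl and hydroxyl groups drawn on the same side of the new double bond, and C3 is no longer a stereocentre. The other is a vinylhydrazine, in which N1 bears the vinyl group, a hydrogen and the amino group.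

Both barriers count from the minimum at the reactant end of the path, at B3LYP-D3(BJ)/def2-SVP in the gas phase, with geometries and harmonic frequencies of that level; in this class one molecule passes through the saddle point. A barrier with zero-point energy is the electronic barrier plus the change in the energy that vibrations retain at absolute zero. In electronic energy the barrier is 65.1 kcal/mol, with zero-point energy 62.8 kcal/mol: this step's correction comes to -2.3 kcal/mol. The class is counted over 55 steps: their median correction is -3.0 kcal/mol, and four in five of them fall between -3.9 kcal/mol and -1.9 kcal/mol; the step told here lies inside that range. To estimate a further step of this class, take 3.0 kcal/mol off its electronic barrier and expect to be within 1.1 kcal/mol, as for at least four in five counted steps. 65.1 kcal/mol less 3.0 kcal/mol leaves 62.1 kcal/mol; computed: 62.8 kcal/mol; the gap, 0.7 kcal/mol, lies inside the margin.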